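Let us put the reaction on the board: `C[C@]1(C#N)CC[C@H]2[C@@H]([C@@H](CCO)CC[C@@]2(C)C#N)[C@@H]1[OH:9].Cn1cc[n+:7]([C:1](C)=O)c1.C[C:8](=O)[O-:5]>>C[C@]1(C#N)CC[C@H]2[C@@H]([C@@H](CCO)CC[C@@]2(C)C#N)[C@@H]1[O:9][C:1](C)=O.C[C:8](=O)[OH:5].Cn1cc[n:7]c1`. O9 is a hydroxyl oxygen of the substrate. It carries H9, and its ring carbon stands next to a quaternary carbon bearing a methyl group and a cyano group. C1 is the acetyl carbon. It bears a methyl group and a carbonyl oxygen, and it is bonded to N7 of the methylimidazolium ring, the atom with the formal positive charge. The acetate has its formal negative charge on O5, which is bonded to C8. The second hydroxyl group, at the end of the side chain, stands unchanged on both sides of the arrow.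

Across the arrow, O9-C1 forms and H9-O5 forms. C1-N7 breaks and O9-H9 breaks.

The change drawn is an acyl transfer from an acyl imidazolium ion to an alcohol, with a carboxylate taking the proton.

The forecaster was given the drawings, the bonds that change, the method and what was asked, and no number. The forecaster reasoned that acetate should act as a strong base in the gas phase. The forecaster expected H9-O5 to be close to a finished bond at the transition state, since alkoxide character on O9 should drive the attack on C1. The forecaster expected O9-C1 to stay clearly longer than a finished bond at the saddle point. The forecaster reasoned that a very electrophilic C1 and an excellent imidazole leaving group should keep the barrier down. The forecaster argued that the quaternary centre and the branched ring-fusion carbon beside the alcohol carbon should hinder approach to C1. The forecaster assumed that the cyano group should weaken the nucleophilicity of O9. The forecaster concluded that both effects should raise the barrier somewhat above that of a simple secondary alcohol.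

Now we set the calculated pictures side by side. We begin with a C1-N7 distance of 1.45 Å at the reactant end and O9-H9 at 0.99 Å at the start of the path. The middle picture has an O9-C1 separation of 1.97 Å and H9-O5 at 1.17 Å and C1-N7 at 1.51 Å and O9-H9 at 1.25 Å at the transition state. The other side of the arrow has O9-C1 of length 1.37 Å at the product end and H9-O5 at 0.98 Å at the path's end.

As for the new bond to the proton, the blind forecast of 1.12 Å for H9-O5 at the transition state was 0.05 Å too short. The forecast of 1.75 Å for O9-C1 ended up 0.22 Å too short.

Lengths are one measure, and we want a second one. The Wiberg bond orders are those of GFN2-xTB. Around the proton we read a bond order of 0.34 for O9-H9 at the saddle point and a bond order of 0.48 for H9-O5. Around the acetyl carbon we read a bond order of 0.31 for O9-C1 and a bond order of 0.84 for C1-N7. The acetate contributes a bond order of 1.31 for C8-O5.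

How high is the climb? Geometries and energies were obtained with a neural network potential named OrbMol v2. The potential mimics ωB97M-V/def2-TZVPD. Each electronic energy includes a correction from a small network taught on similar steps at the potential's target DFT level. The zero is the minimum at the start of the path, with gas-phase electronic energy; at the start of the path the molecules lie together as one complex. The calculation arrives at a barrier that comes to 8.4 kcal/mol. The blind guess of 12.0 kcal/mol for the barrier was 3.6 kcal/mol too high. The step as a whole comes with a -14.4 kcal/mol reaction energy, from the first minimum to the last, with the products still together as one complex. The start is one located arrangement of the partners, in one conformer, which need not be the lowest. The electronic energies hold no zero-point energy, while a hydrogen moves in this step. The path ends with the imidazole off the carbon, and a shallow adduct in between cannot be ruled out at the reference level.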